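The groups at the reacting atoms can be read from the drawing: `C[C:5]#[C:9]C.COc1ccc([S:6][OH:3])cc1>>COc1ccc([S@@:6](/[C:9](C)=[CH:5]/C)=[O:3])cc1`. The step drawn here, read from left to right, is a syn addition of a sulfenic acid to an alkyne over five centres, giving the vinyl sulfoxide. Each carbon of the alkyne `C[C:5]#[C:9]C`, C5 and C9, carries one methyl group, and the triple bond joins the two. In the sulfenic acid `COc1ccc([S:6][OH:3])cc1`, S6 is bonded to O3 and to a benzene ring whose methoxy group stands para to sulfur; O3 carries H3. Two bonds form, C5-H3 and C9-S6, and O3-H3 breaks, with H3 passing from O3 to C5. C5-C9, a triple bond in the alkyne, is drawn as a double bond in the vinyl sulfoxide `C/[CH:5]=[C:9](\C)[S@@:6](=[O:3])c1ccc(OC)cc1`. The sulfur-oxygen bond is drawn single in the acid and double in the sulfoxide. In the product, C9 bears a methyl group and S6, while C5 bears a methyl group and the former H3; S6 and H3 are drawn on one side of the double bond, the two methyl groups on the other. S6 has three neighbours, O3, C9 and a ring carbon, and is drawn with one defined configuration. One level serves throughout, B3LYP-D3(BJ)/def2-SVP, and the energies are electronic; as its zero a barrier has the separated molecules; a solvent model enters by single points alone, on the geometries optimised in the gas phase. This step has a barrier of 9.5 kcal/mol in the gas phase and one of 11.1 kcal/mol in a conductor-like polarizable continuum model of toluene; the shift with the change of medium is +1.6 kcal/mol. In the class as counted, 338 steps, this change of medium moves the barrier by +1.8 kcal/mol in the median; +1.4 kcal/mol to +2.1 kcal/mol covers eight of ten steps; this step belongs to those counted and lies within that span. For a further step that belongs to this class, to get the barrier in the conductor-like model of toluene, add 1.8 kcal/mol to the one in the gas phase, plus or minus 0.4 kcal/mol (so far does the span reach from its median); no error of a continuum model is in that margin, only the spread of the shift. This step's barrier by the rule is 9.5 kcal/mol plus 1.8 kcal/mol, which is 11.3 kcal/mol; in the conductor-like model of toluene the calculation finds 11.1 kcal/mol; the gap, 0.2 kcal/mol, lies inside the margin; had nothing been added, 1.6 kcal/mol would lie between the two.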